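Student: In the step `FC(F)[C:3](COC/[CH:2]=[CH:8]/[CH:7]=[CH2:4])=[CH2:6]>>FC(F)[C@@:3]12COC[C@H:2]1[CH:8]=[CH:7][CH2:4][CH2:6]2`, which bonds change, how high is the barrier and what does the transition state look like?

Tutor: Seeing only the structures, the forecaster pictured the chain from C2 through C8 and C7 to C4 as the diene and the terminal alkene of C3 and C6 as the dienophile. The step drawn here, read from left to right, is an intramolecular Diels-Alder reaction.

Let us read the drawing slowly, because everything else rests on it. A tether of a methylene, an oxygen and a methylene links C2 to C3, and C3 also carries the difluoromethyl group. Two bonds form, C4-C6 and C2-C3. C7-C8 rises to a double bond, while C4-C7, C8-C2 and C6-C3 each drop to a single bond. The product `FC(F)[C@]12CCC=C[C@@H]1COC2` has a five-membered ring holding the oxygen fused to a six-membered carbocycle.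

Now follow the reasoning made from that drawing. The forecaster reasoned that the difluoromethyl group would be a mild inductive acceptor and would leave the dienophile unactivated. It reasoned that the trans shape would cost extra energy with so short a tether. It thought the oxygen in the tether would help a little. The forecaster expected a barrier somewhat above that of the simple bimolecular parent reaction.

The two forming bonds were expected to be unequal. The forecaster reasoned that the short tether would pull C2 and C3 toward each other. It thought the groups on C3 would push back against this. It expected C2-C3 to be moderately advanced and the terminal C4-C6 to lag somewhat. Both lengths should stay well short of formed bonds, and the forecaster concluded that the transition state would sit in the middle of the path.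

With that in mind, we can turn to the calculation and take one question at a time. What does the saddle point look like? It is a genuine saddle, with a single imaginary frequency of 454i cm-1. Take the terminal carbons to begin with: the optimised structure has C4-C6 at 2.28 Å at the transition state. The forecast of 2.35 Å for C4-C6 is 0.07 Å longer than the calculated value and counts as a hit. The tether end comes next, with C2-C3 at 2.21 Å. The forecast of 2.20 Å for C2-C3 is 0.01 Å shorter than the calculated value and counts as a hit. For scale, the path finishes with C4-C6 at 1.55 Å at the product end of the path and C2-C3 at 1.54 Å.

Lengths alone tell us only part of the story, and bond orders add to it. Here, by bond order is meant the Wiberg bond order in the IAO basis, by charge the IAO charge, at B3LYP-D3(BJ)/def2-SVP. The new bonds show a bond order of 0.37 for C4-C6 at the transition state and a bond order of 0.32 for C2-C3. Along the chain of the old skeleton the calculation has a bond order of 1.48 for C8-C2, a bond order of 1.37 for C7-C8 and a bond order of 1.53 for C4-C7. The old alkene has a bond order of 1.50 for C6-C3.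

What about the charges on the four carbons that meet? Compare each atom at both ends of the comparison. The terminal carbon of the chain has -0.28 e on C4 at the reactant end of the path, and then -0.26 e on C4 at the transition state. Its partner has -0.28 e on C6 at the reactant end of the path, and then -0.28 e on C6 at the transition state. At the tether end, the chain carbon has -0.16 e on C2 at the reactant end of the path, and then -0.12 e on C2 at the transition state. The carbon bearing the difluoromethyl group has -0.04 e on C3 at the reactant end of the path, and then -0.04 e on C3 at the transition state.

How does the motion over the saddle divide? C4-C6 makes up 62% of the stretching of the two forming bonds in the imaginary mode, and C2-C3 makes up 38% of the stretching of the two forming bonds in the imaginary mode. The path has a single stage, and along the path C4-C6 and C2-C3 change together.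

Where on the path does the saddle stand? C4-C6 stands at 37% of its change in bond order at the transition state, and C2-C3 stands at 34% of its change in bond order. The two forming bonds have made 35% of their change in bond order on average. C4-C6 and C2-C3 are about equally far along at the transition state. The blind forecast that the transition state would be central does not hold: the saddle point is early.

Now for the energies: energies are given in electronic energy with zero-point energy at ωB97M-V/def2-TZVP//B3LYP-D3(BJ)/def2-SVP in the gas phase and a barrier is counted from the minimum at the reactant end of the path, unless something else is named. The step as a whole comes with a reaction energy of -32.6 kcal/mol at ωB97M-V/def2-TZVP//B3LYP-D3(BJ)/def2-SVP in the gas phase, in electronic energy with zero-point energy, between the minima at the two ends of the path.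

Does a surrounding medium move the climb? At B3LYP-D3(BJ)/def2-SVP, in electronic energy, the SMD (solvation model based on density) continuum model of toluene in place of the gas phase moves the barrier, counted from the reactant at its lowest located minimum, by 0.2 kcal/mol: the two values count as about the same. At B3LYP-D3(BJ)/def2-SVP, in electronic energy, the SMD (solvation model based on density) continuum model of acetonitrile in place of the gas phase moves the barrier, counted from the reactant at its lowest located minimum, by 0.6 kcal/mol: the two values count as about the same.

And how high is the climb itself? Keeping the structures of the saddle point and of the minima on both sides as B3LYP-D3(BJ)/def2-SVP gave them, the barrier in electronic energy with zero-point energy above the minimum at the reactant end of the path in the gas phase is 19.1 kcal/mol at B3LYP-D3(BJ)/def2-SVP, 21.1 kcal/mol at B3LYP-D3(BJ)/def2-TZVP, 16.2 kcal/mol at PBE0-D3(BJ)/def2-SVP, 24.1 kcal/mol at ωB97X-D/6-311+G(d,p) and 22.9 kcal/mol at ωB97M-V/def2-TZVP. The blind forecast of 28.0 kcal/mol for the barrier in electronic energy with zero-point energy above the minimum at the reactant end of the path at ωB97M-V/def2-TZVP//B3LYP-D3(BJ)/def2-SVP in the gas phase lies 5.1 kcal/mol over the calculated value.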